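`O=[C:7]1[O:1][CH2:5][C@@H:4]1Oc1ccccc1`

The bonds at stake are C4-C5 and O1-C7, and the reaction that has to break them is `O=[C:7]1[O:1][CH2:5][C@@H:4]1Oc1ccccc1>>O=[C:7]=[CH:4]Oc1ccccc1.[O:1]=[CH2:5]`. In the reactant `O=[C:7]1[O:1][CH2:5][C@@H:4]1Oc1ccccc1`, the atoms C7, O1, C5 and C4 form a four-membered ring. C7 carries the carbonyl oxygen and C4 carries the phenoxy group. Cutting both ring bonds leaves two molecules, `O=[C:7]=[CH:4]Oc1ccccc1` and `[CH2:5]=[O:1]`. C4-C7 rises to a double bond, and C5-O1 rises to a double bond as well.

The step drawn here, read from left to right, is a [2+2] cycloreversion of a beta-lactone to a ketene and a carbonyl compound.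

Where does the geometry of this step come from? The saddle point and the minima on both sides were optimised at B3LYP-D3(BJ)/def2-SVP, and each other level in this text is a single point on those geometries. Two questions stay open for every level: how high is the barrier, and what does the reaction energy come to?

The geometry's own level comes first. What follows is electronic energy at B3LYP-D3(BJ)/def2-SVP in the gas phase, with each barrier counted from the reactant at its lowest located minimum, wherever nothing else is named. For the passage over the saddle point, the calculation arrives at a barrier of 54.2 kcal/mol at B3LYP-D3(BJ)/def2-SVP in the gas phase, in electronic energy, above the reactant at its lowest located minimum. Between the reactant and the two products lies a 44.9 kcal/mol reaction energy at B3LYP-D3(BJ)/def2-SVP in the gas phase, in electronic energy, between the separate, relaxed molecules of the two sides.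

What does M06-2X/6-31G(d) give on these structures? This single point puts the step at a barrier of 62.9 kcal/mol at M06-2X/6-31G(d)//B3LYP-D3(BJ)/def2-SVP in the gas phase, in electronic energy, above the reactant at its lowest located minimum. For the two sides, the same single point has a 50.3 kcal/mol reaction energy at M06-2X/6-31G(d)//B3LYP-D3(BJ)/def2-SVP in the gas phase, in electronic energy, between the separate, relaxed molecules of the two sides. How large is the shift against the geometry's own level? From B3LYP-D3(BJ)/def2-SVP to M06-2X/6-31G(d)//B3LYP-D3(BJ)/def2-SVP the barrier, counted from the reactant at its lowest located minimum, rises by 8.7 kcal/mol; both barriers are in electronic energy in the gas phase.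

The next name in line is ωB97X-D/def2-SVP. What does it say about the same saddle point? Its single point places the step at a barrier of 64.2 kcal/mol at ωB97X-D/def2-SVP//B3LYP-D3(BJ)/def2-SVP in the gas phase, in electronic energy, above the reactant at its lowest located minimum. The two sides are then separated by a 49.9 kcal/mol reaction energy at ωB97X-D/def2-SVP//B3LYP-D3(BJ)/def2-SVP in the gas phase, in electronic energy, between the separate, relaxed molecules of the two sides. And the shift for this level? From B3LYP-D3(BJ)/def2-SVP to ωB97X-D/def2-SVP//B3LYP-D3(BJ)/def2-SVP the barrier, counted from the reactant at its lowest located minimum, rises by 10.0 kcal/mol; both barriers are in electronic energy in the gas phase.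

One more question remains: what does the same functional give with another basis set, at ωB97X-D/def2-TZVP? Here the step comes out with a barrier of 60.8 kcal/mol at ωB97X-D/def2-TZVP//B3LYP-D3(BJ)/def2-SVP in the gas phase, in electronic energy, above the reactant at its lowest located minimum. The two sides stand at a 45.1 kcal/mol reaction energy at ωB97X-D/def2-TZVP//B3LYP-D3(BJ)/def2-SVP in the gas phase, in electronic energy, between the separate, relaxed molecules of the two sides. The last shift belongs to this level. From B3LYP-D3(BJ)/def2-SVP to ωB97X-D/def2-TZVP//B3LYP-D3(BJ)/def2-SVP the barrier, counted from the reactant at its lowest located minimum, rises by 6.6 kcal/mol; both barriers are in electronic energy in the gas phase.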